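On the left of `C1CC[CH:1]=[N+:3]([O-:6])C1.COC(=O)[C:4]#[N:8]>>COC(=O)[C:4]1=[N:8][C@@H:1]2CCCC[N:3]2[O:6]1`, C1 carries a hydrogen and a ring methylene and is double-bonded to N3, which carries O6 and another ring methylene; C4 carries a methyl ester group and is triple-bonded to N8. The step drawn here, read from left to right, is a 1,3-dipolar cycloaddition of a nitrone to a nitrile. The nitrone `[O-:6][N+:3]1=[CH:1]CCCC1` is a six-membered ring made up of N3, C1 and four methylene carbons, with a formal positive charge on N3 and a formal negative charge on O6. The nitrile `COC(=O)[C:4]#[N:8]` is methyl cyanoformate, an open chain in which the cyano carbon C4 is bonded directly to the ester carbonyl carbon. The product `COC(=O)[C:4]1=[N:8][C@@H:1]2CCCC[N:3]2[O:6]1` is a neutral bicycle in which a five-membered ring shares an edge with a six-membered ring. The five-membered ring consists of C4, N8, C1, N3 and O6, and the shared edge is C1-N3. Two bonds form: C1-N8 and O6-C4. C1-N3 drops to a single bond, and the triple bond N8-C4 drops to a double bond. C1 now bears a hydrogen, N3, N8 and a ring methylene, and is a stereocentre drawn with a defined configuration. C4 bears the ester group, O6 and N8.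

A reaction energy is the difference between the separate, relaxed molecules of the two sides; both levels are run on one set of geometries, from B3LYP-D3(BJ)/def2-SVP; the comparison is of electronic energies in the gas phase. This step's reaction energy is -21.3 kcal/mol at B3LYP/def2-SVP and -27.7 kcal/mol at B3LYP-D3(BJ)/def2-SVP; that is a shift of -6.4 kcal/mol. In this class, with 67 steps counted, shifts run from -6.9 kcal/mol to -4.8 kcal/mol in eight cases of ten, with a median of -5.8 kcal/mol; this step, one of those counted, lies inside that span. Given a further step of the class, the reaction energy at B3LYP-D3(BJ)/def2-SVP is estimated as the one at B3LYP/def2-SVP less 5.8 kcal/mol; the margin is 1.1 kcal/mol, as far as that span reaches from the median; that margin is on the change of level alone. Applied to this step, the rule turns -21.3 kcal/mol into -27.1 kcal/mol (less 5.8 kcal/mol); at B3LYP-D3(BJ)/def2-SVP the calculation gives -27.7 kcal/mol, a gap of 0.6 kcal/mol, inside the margin.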